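`Fc1c(F)c(F)c(C[N+:6]([B-:9](F)(F)[CH2:8][CH:5]=[CH2:1])=[CH2:7])c(F)c1F`

On boron B9 of `Fc1c(F)c(F)c(C[N+:6]([B-:9](F)(F)[CH2:8][CH:5]=[CH2:1])=[CH2:7])c(F)c1F` sit two fluorine atoms, the allyl chain through C8, C5 and C1, and nitrogen N6. N6 in turn carries a benzyl group with five ring fluorines and a double bond to the methylene carbon C7; the formal plus stands on N6, the formal minus on B9. The other end of the step is `Fc1c(F)c(F)c(C[N:6]([B:9](F)F)[CH2:7][CH2:1][CH:5]=[CH2:8])c(F)c1F`, where boron keeps its two fluorines and N6, and the chain hangs from C7 through C1.

The step drawn here, read from left to right, is a transfer of the allyl group from boron to the imine carbon within the adduct of an allylborane with an imine, over a ring of six, giving an aminoborane.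

Comparing the two drawings, C1-C7 forms and C8-B9 breaks. C5-C8 rises to a double bond, while C1-C5 and N6-C7 each drop to a single bond. At the transition state the reacting atoms C1, C5, C8, B9, N6 and C7 form a ring of six atoms, in a boat shape.

How long are the two bonds in question at that saddle point? The optimised structure has lengths of 2.12 Å for C1-C7 and 1.87 Å for C8-B9 at the transition state. Against these stand C8-B9 measuring 1.62 Å at the reactant end of the path and C1-C7 measuring 1.54 Å at the product end of the path.

A length is one gauge, and the sceptic wants a second one. For that gauge, by bond order is meant the Wiberg bond order in the IAO basis, by charge the IAO charge, at B3LYP-D3(BJ)/def2-SVP. How far has each bond come? C1-C7 has made 44% of its change in bond order at the transition state, and C8-B9 has made 37% of its change in bond order. The two forming and breaking bonds have made 40% of their change in bond order on average. Where on the path does that place the saddle point? The transition state is central, and the path runs in one stage.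

What of B9-N6, drawn single on both sides? The saddle point has a bond order of 0.87 for B9-N6 at the transition state. The three bonds of the ring that are drawn with a changing order stand at a bond order of 1.34 for C5-C8, a bond order of 1.47 for C1-C5 and a bond order of 1.39 for N6-C7.

Does charge gather on C7, the carbon under attack? The reactant has a charge of -0.04 e on C7 at the reactant end of the path, and the saddle point has a charge of -0.10 e on C7 at the transition state.

How high is the climb, and where does it end? Before any energy is named, the level is ωB97M-V/def2-TZVP//B3LYP-D3(BJ)/def2-SVP in the gas phase, the energies are given in free energy (low modes after Grimme, 1 M) and a barrier is counted from the minimum at the reactant end of the path, unless something else is named. The calculation gives a barrier that comes to 15.0 kcal/mol in free energy (low modes after Grimme, 1 M) above the minimum at the reactant end of the path at ωB97M-V/def2-TZVP//B3LYP-D3(BJ)/def2-SVP in the gas phase. The computed balance of the whole step is a reaction energy of -22.5 kcal/mol in free energy (low modes after Grimme, 1 M) between the minima at the two ends of the path at ωB97M-V/def2-TZVP//B3LYP-D3(BJ)/def2-SVP in the gas phase.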